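`COC(=O)C[C:6]([N-:1][N+:9]#[C:7]C)=[O:4]`

The bonds to account for are C7-O4, N1-C6, C7-N9 and C6-O4, in the step drawn as `COC(=O)C[C:6]([N-:1][N+:9]#[C:7]C)=[O:4]>>COC(=O)C[c:6]1[n:1][n:9][c:7](C)[o:4]1`. The step drawn here, read from left to right, is a ring closure of an N-acyl nitrile imine to a 1,3,4-oxadiazole. The reactant is an open chain in which C7 is triple-bonded to N9, N9 bears a formal positive charge and N1 a formal negative charge. N1 is acylated through the carbonyl carbon C6, which is double-bonded to O4. The product is a neutral heterocycle, a five-membered ring of two carbons, two adjacent nitrogens and one oxygen. C7-O4 is the one new bond, and it closes the ring by joining the carbonyl oxygen to the nitrile carbon. No connection between two atoms is lost; what changes along the existing links is their drawn multiplicity. C6-O4 drops to a single bond. N1-C6 gains double-bond character. C7-N9, a triple bond on the reactant side, drops to a ring bond with double-bond character. The formal charges on N1 and N9 are gone on the product side. C7 carries a methyl group, and C6 carries a methylene carbon that links it to the methyl ester. In this class one molecule becomes another; each reaction energy is the difference between the reactant and the product, each at its lowest located minimum: what the product side has, less what the reactant side has; energies, geometries and harmonic frequencies alike come from B3LYP-D3(BJ)/def2-SVP, gas phase. In electronic energy the reaction energy is -31.8 kcal/mol, with zero-point energy -29.9 kcal/mol: this step's correction comes to +1.9 kcal/mol. Every vibration keeps some energy even at absolute zero, its zero-point energy; no molecule is gained or lost here, so the correction reflects stiffer or softer vibrations, not more or fewer of them. Across all classes, over 14,077 computed steps in which one molecule becomes another (none larger than 26 non-hydrogen atoms), the correction has a median of 0.0 kcal/mol, and four in five lie between -0.9 kcal/mol and +1.8 kcal/mol; without a class to go by, the estimate is the electronic reaction energy itself, give or take 1.8 kcal/mol. In this one class 134 steps are counted: median correction +1.6 kcal/mol, four fifths of them between +1.5 kcal/mol and +1.9 kcal/mol; this step's own correction lies at the upper end of that range. The reaction energy with zero-point energy of a further step of this class is estimated by its electronic reaction energy plus 1.6 kcal/mol, the margin being 0.3 kcal/mol (how far that range reaches from its median); the margins told here describe the correction's spread, not the reaction energy's accuracy. Here the rule by the count of molecules leaves -31.8 kcal/mol as it stands, and the calculation gives -29.9 kcal/mol: a gap of 1.9 kcal/mol, outside that rule's margin of 1.8 kcal/mol. Worked with the class's median, -31.8 kcal/mol plus 1.6 kcal/mol comes to -30.2 kcal/mol, 0.3 kcal/mol from the computed -29.9 kcal/mol, inside the class's margin of 0.3 kcal/mol; of the two the class's rule lands nearer. B3LYP-D3(BJ)/def2-SVP puts this step's electronic reaction energy too high: on the same geometries ωB97M-V/def2-TZVP gives -40.2 kcal/mol.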